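The structures of `c1ccc([N+:8](=[CH2:7])[O-:3])cc1.C1CC1[CH:9]=[CH2:6]>>c1ccc([N:8]2[CH2:7][C@H:9](C3CC3)[CH2:6][O:3]2)cc1` show, on the left, a phenyl ring on the nitrogen N8. That nitrogen bears a formal positive charge. It is joined by a double bond to the methylene carbon C7 and by a single bond to O3, which bears a formal negative charge. The other partner is a terminal alkene: C9 carries a cyclopropyl ring and one hydrogen, and C6 is a bare methylene end. As drawn, from left to right, this step is a 1,3-dipolar cycloaddition of a nitrone to an alkene. Two bonds form, C7-C9 and O3-C6. The product holds a five-membered ring of N8, C7, C9, C6 and O3, with the phenyl ring still on N8 and the cyclopropyl ring on C9. C7-N8 drops to a single bond, and C9-C6 drops to a single bond. The transition state in question is the endo one, with cyclopropyl as the reference group.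

How high should the climb be? The forecaster reasoned that the phenyl group on N8 would delocalise the dipole and slightly raise the barrier. It judged the cyclopropyl group on C9 to be a mild donor that would leave the alkene behaving like a plain terminal olefin. The forecaster reasoned that two sigma bonds would replace the carbon-carbon pi bond and the pi system of the nitrone. It expected the reaction to be exothermic in electronic energy, with the phenyl conjugation on nitrogen lost.

For what follows, here the level is ωB97M-V/def2-TZVP//B3LYP-D3(BJ)/def2-SVP in the gas phase, energies are told in electronic energy and a barrier is measured from the separated molecules, save where something else is named. The saddle point of the step presents a barrier of 10.7 kcal/mol above the separated molecules, in electronic energy at ωB97M-V/def2-TZVP//B3LYP-D3(BJ)/def2-SVP in the gas phase. As to that height, the blind forecast of 15.0 kcal/mol for the barrier in electronic energy above the separated molecules at ωB97M-V/def2-TZVP//B3LYP-D3(BJ)/def2-SVP in the gas phase proved 4.3 kcal/mol too high.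

The same saddle point can be quoted in other kinds of energy. Zero-point energy brings a barrier of 12.2 kcal/mol above the separated molecules, in electronic energy with zero-point energy at ωB97M-V/def2-TZVP//B3LYP-D3(BJ)/def2-SVP in the gas phase. The enthalpy gives a barrier of 11.6 kcal/mol above the separated molecules, in enthalpy at ωB97M-V/def2-TZVP//B3LYP-D3(BJ)/def2-SVP in the gas phase. What enters a rate expression is the height of the saddle point once the thermal motion of the molecules is weighed in as well. The harmonic treatment of the vibrations yields a barrier of 24.9 kcal/mol above the separated molecules, in free energy (harmonic, 1 atm) at ωB97M-V/def2-TZVP//B3LYP-D3(BJ)/def2-SVP in the gas phase. Low modes treated after Grimme yield a barrier of 25.9 kcal/mol above the separated molecules, in free energy (low modes after Grimme, 1 atm) at ωB97M-V/def2-TZVP//B3LYP-D3(BJ)/def2-SVP in the gas phase. A change of standard state brings a barrier of 23.0 kcal/mol above the separated molecules, in free energy (harmonic, 1 M) at ωB97M-V/def2-TZVP//B3LYP-D3(BJ)/def2-SVP in the gas phase. The same change with the low modes after Grimme brings a barrier of 24.0 kcal/mol above the separated molecules, in free energy (low modes after Grimme, 1 M) at ωB97M-V/def2-TZVP//B3LYP-D3(BJ)/def2-SVP in the gas phase.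

All of these count from the separated molecules. The two partners can also form a complex, and that complex is a zero of its own at the reactant end of the path. Electronic energy from that zero offers a barrier of 15.7 kcal/mol above the complex of the two partners, in electronic energy at ωB97M-V/def2-TZVP//B3LYP-D3(BJ)/def2-SVP in the gas phase. Free energy with the low modes after Grimme, from the same zero, offers a barrier of 18.0 kcal/mol above the complex of the two partners, in free energy (low modes after Grimme, 1 atm) at ωB97M-V/def2-TZVP//B3LYP-D3(BJ)/def2-SVP in the gas phase.

Now to where the step leads. The step has a reaction energy that comes to -38.1 kcal/mol between the separate, relaxed molecules of the two sides, in electronic energy at ωB97M-V/def2-TZVP//B3LYP-D3(BJ)/def2-SVP in the gas phase. The blind forecast of -24.0 kcal/mol for the reaction energy in electronic energy between the separate, relaxed molecules of the two sides at ωB97M-V/def2-TZVP//B3LYP-D3(BJ)/def2-SVP in the gas phase proved 14.1 kcal/mol too high. It also has a reaction energy that comes to -33.1 kcal/mol between the minima at the two ends of the path, in electronic energy at ωB97M-V/def2-TZVP//B3LYP-D3(BJ)/def2-SVP in the gas phase.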